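Which number should I quote as the barrier when `C/[N:9]=[N+:7](/C)[O-:6]` adds to `C[C:8]#[C:4]C`?

Let us begin with the drawing. N9 carries a methyl group, and N7 carries another methyl group along with the positive charge. O6, bonded to N7, carries the negative charge. On the other partner, C4 and C8 are joined by the triple bond, and each bears one methyl group. Two bonds form, N9-C8 and O6-C4, closing a ring of five atoms. N9-N7 drops to a single bond, and C8-C4 drops to a double bond.

The forecaster reasoned that the three-atom unit from N9 to O6 would be a reluctant partner. It argued that the end atoms should be poorly polarized toward carbon. It also expected the symmetric alkyne with its two methyl groups to offer no help. For the overall change, the forecaster expected the two new bonds to favour the product. It thought the weak nitrogen-oxygen and nitrogen-nitrogen single bonds in the ring should offset part of that gain. It concluded that the reaction should be moderately exothermic.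

To talk about energies at all, note that unless something else is named, an energy here is an electronic energy at ωB97M-V/def2-TZVP on geometries from B3LYP-D3(BJ)/def2-SVP in the gas phase, and a barrier is counted from the separated molecules. The calculation sets the climb at a 29.2 kcal/mol barrier in electronic energy above the separated molecules at ωB97M-V/def2-TZVP//B3LYP-D3(BJ)/def2-SVP in the gas phase. The blind forecast of 32.0 kcal/mol for the barrier in electronic energy above the separated molecules at ωB97M-V/def2-TZVP//B3LYP-D3(BJ)/def2-SVP in the gas phase was 2.8 kcal/mol too high. The two sides of the step differ by a reaction energy of -32.5 kcal/mol in electronic energy between the separate, relaxed molecules of the two sides at ωB97M-V/def2-TZVP//B3LYP-D3(BJ)/def2-SVP in the gas phase. As for that balance, the blind forecast of -20.0 kcal/mol for the reaction energy in electronic energy between the separate, relaxed molecules of the two sides at ωB97M-V/def2-TZVP//B3LYP-D3(BJ)/def2-SVP in the gas phase was 12.5 kcal/mol too high.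

Now take the same saddle point through the other kinds of energy, starting from the bare electronic value. Zero-point energy brings the figure to a 30.5 kcal/mol barrier in electronic energy with zero-point energy above the separated molecules at ωB97M-V/def2-TZVP//B3LYP-D3(BJ)/def2-SVP in the gas phase. Going from electronic energy to enthalpy at B3LYP-D3(BJ)/def2-SVP in the gas phase moves the barrier, counted from the separated molecules, by 0.3 kcal/mol, which counts as about the same. Free energy then stands at a 43.1 kcal/mol barrier in free energy (harmonic, 1 atm) above the separated molecules at ωB97M-V/def2-TZVP//B3LYP-D3(BJ)/def2-SVP in the gas phase. Treating the low modes differently gives a 42.6 kcal/mol barrier in free energy (low modes after Grimme, 1 atm) above the separated molecules at ωB97M-V/def2-TZVP//B3LYP-D3(BJ)/def2-SVP in the gas phase.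

The standard state of a free energy for dissolved molecules is the fixed reference concentration to which every species is referred. On that footing the harmonic treatment gives a 41.2 kcal/mol barrier in free energy (harmonic, 1 M) above the separated molecules at ωB97M-V/def2-TZVP//B3LYP-D3(BJ)/def2-SVP in the gas phase. The Grimme treatment gives a 40.7 kcal/mol barrier in free energy (low modes after Grimme, 1 M) above the separated molecules at ωB97M-V/def2-TZVP//B3LYP-D3(BJ)/def2-SVP in the gas phase.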